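Start at the reactant end of the path, where every bond of the starting material still stands as drawn. The step, with its reacting atoms labelled, is `COC(=O)O[C@H]1C[C@@:8]2(C)[N:9]=[N:3][C@@H:4]1[N:2]=[N:1]2>>COC(=O)O[C@H]1C[C:8](C)=[N:9][N:3]=[CH:4]1.[N:2]#[N:1]`. The step drawn here, read from left to right, is a retro-Diels-Alder loss of dinitrogen from the bicyclic adduct of an azine and an alkene.

I read the left-hand side the way I read any drawing on a bench notebook page, atom by atom. The starting material has eight ring atoms: two bridgehead carbons, C8 and C4, joined by three bridges of two atoms each. One bridge is N9 and N3, joined by a double bond. A second bridge is N1 and N2, also joined by a double bond. The third bridge is all carbon and all single bonds: a methylene carbon on the C8 side and, on the C4 side, a carbon carrying one hydrogen and a methyl carbonate group. Any two bridges make a six-membered ring, and three such rings can be traced through the drawing.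

Now the reacting atoms. C8 carries no hydrogen: its four bonds go to N1, N9, a methyl group and the methylene carbon. C4 carries one hydrogen, and its other three bonds go to N2, N3 and the carbon bearing the methyl carbonate group. That group is joined to the ring through an oxygen, and its carbonyl carbon also bears a methoxy group. So the two bridgeheads differ as drawn: a methyl group on C8, a hydrogen on C4, and the carbonate oxygen one carbon away from C4.

What has to change? Two bonds break: C8-N1 and N2-C4. That frees the N1 and N2 bridge as a molecule of its own, and N1-N2 rises to a triple bond: this is the dinitrogen on the right-hand side. In what stays behind, C8-N9 rises to a double bond, C4-N3 rises to a double bond, and N3-N9 drops to a single bond. The organic product has one six-membered ring, made of C8, N9, N3, C4, the carbon with the methyl carbonate group and the methylene carbon. That ring carries the methyl group on C8 and a hydrogen on C4, with the methyl carbonate group on the carbon next to C4.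

A bond's progress is the share made of its change in Wiberg bond order from end to end of the path; the energies, electronic, in the gas phase, at B3LYP-D3(BJ)/def2-SVP, count from the minimum at the reactant end of the path. 9.5 kcal/mol is the barrier, -35.3 kcal/mol the reaction energy. The saddle point has C8-N1 at 1.84 Å (bond order 0.54) and N2-C4 at 1.79 Å (bond order 0.59). There the two breaking bonds have come 42% of their way on the mean; in its class, 376 steps computed alike, the median is 39% and eight of ten lie between 36% and 42%: this step lies at the upper edge of that span, within a point of its end. Of these steps the half with a reaction energy of -35.3 kcal/mol or under has its saddle points at a median of 38%, the other half at 39%: within a point of each other: in this class the two halves do not part; this step is of the more downhill half. From class to class: of the 167 classes computed alike, the third whose median reaction energies are the most downhill (-107.9 kcal/mol to -35.0 kcal/mol) has its classes' saddle points at a median of 26%, the middle third 39%, the third at the uphill end (-7.8 kcal/mol to +38.4 kcal/mol) 51%; this step's class, at -35.3 kcal/mol, is of the first third; for related steps textbooks know this direction, the more downhill the earlier the saddle point, as the Hammond postulate. In this step's class the bonds have come within 3 points of the class's median in eight of ten or more of the steps: so much to allow for on a next step of the class.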